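Let us start with what is drawn on the board. Two nitrile oxides, `[O-:3][N+:8]#[C:6]Cl` and `[CH:6]#[N+:8][O-:3]`, each meet the same maleimide, `C=CCN1C(=O)[CH:2]=[CH:5]C1=O`. The carbon of the dipole, C6, carries a chlorine atom in the chloro member and a hydrogen atom in the hydrogen member. On the other partner, C2 and C5 are the two alkene carbons of the imide ring, each joined to a carbonyl carbon, and the allyl group sits on the ring nitrogen, away from the bonds that change. We can read off what must happen: C6-C2 forms, O3-C5 forms, C2-C5 drops to a single bond, and the reacting atoms make a ring of five atoms at the transition state. We have changed one group, and it stands directly on an atom that gains a bond.

From these structures one would picture the filled orbital of the dipole donating into the empty orbital of the alkene. The forecaster expected chlorine to pull electron density out of the dipole and weaken that donation. It reasoned that hydrogen would let C6 bend toward C2 at small cost. It thought chlorine would add resistance to that distortion and some contact with a nearby carbonyl oxygen. The forecaster concluded that the hydrogen member would have the lower barrier, and it guessed a definite size for the gap.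

Energies are given in electronic energy at ωB97M-V/def2-TZVP//B3LYP-D3(BJ)/def2-SVP in the gas phase, unless something else is named, and a barrier is counted from the separated molecules. On the direction of the effect, the blind forecast that the hydrogen member would have the lower barrier does not hold: the barrier in electronic energy above the separated molecules at ωB97M-V/def2-TZVP//B3LYP-D3(BJ)/def2-SVP in the gas phase for the chloro member, 5.4 kcal/mol, is lower than that for the hydrogen member, 10.8 kcal/mol. The blind forecast of 1.5 kcal/mol for the gap by which the hydrogen member would lie below the other, both barriers taken in electronic energy above the separated molecules at ωB97M-V/def2-TZVP//B3LYP-D3(BJ)/def2-SVP in the gas phase, came out 6.9 kcal/mol too large. Put as one difference between the two members, the barrier in electronic energy above the separated molecules at ωB97M-V/def2-TZVP//B3LYP-D3(BJ)/def2-SVP in the gas phase of the chloro member lies 5.4 kcal/mol below that of the hydrogen member.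

Now we go to the transition states and take the bonds one at a time. The bond orders are of Wiberg's kind, in the IAO basis, at B3LYP-D3(BJ)/def2-SVP. The group that varies sits on C6, and the bond to look at next is C6-C2. Here, the share of its change in bond order that C6-C2 has made at the transition state of the hydrogen member, 32%, is larger than that at the transition state of the chloro member, 25%. For the position of the saddle point along the path, the transition state is early in both members. Then we turn to O3-C5 and to how evenly the two new bonds change: the two members are about the same in the mean share of their change in bond order that the two forming bonds have made, the share of its change in bond order that O3-C5 has made and the synchronicity, all at the transition state.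

Where does each step end? The products are `C=CCN1C(=O)[C@H:2]2[C:6](Cl)=[N:8][O:3][C@H:5]2C1=O` and `C=CCN1C(=O)[C@H:5]2[O:3][N:8]=[CH:6][C@H:2]2C1=O`. The new ring in each holds C6, N8, O3, C5 and C2, with a double bond drawn between C6 and N8, fused to the imide ring at C2 and C5. Between the separated molecules and these products, the reaction energy in electronic energy between the separate, relaxed molecules of the two sides at ωB97M-V/def2-TZVP//B3LYP-D3(BJ)/def2-SVP in the gas phase for the chloro member, -58.4 kcal/mol, is lower than that for the hydrogen member, -48.2 kcal/mol.

To close, we put one further pair of barriers on the board: the barrier in electronic energy above the separated molecules at B3LYP-D3(BJ)/def2-SVP in the gas phase for the chloro member, -0.1 kcal/mol, is lower than that for the hydrogen member, 6.3 kcal/mol.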